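Put yourself in the forecaster's place. It could see the two structures and the bonds that change, and it knew the level and the medium, but it could see no number of the calculation. So let us read the drawing first, as you would at your desk.

The step drawn here, read from left to right, is a [2+2] cycloaddition of two ketenes to a 4-alkylidene beta-lactone (the diketene type).

Partner A is `C=[C:5]=[O:4]`, which bears O4 and C5, and partner B is `C[C:3](F)=[C:7]=O`, which bears C3 and C7.

What can you read off directly? C3 carries the methyl group and the fluorine. C3-C5 and C7-O4 form in this step, while C3-C7 and C5-O4 each drop to a single bond. The product holds a four-membered ring.

And what would someone make of that with no computer at hand? The forecaster reasoned that the terminal carbon of a ketene would act as the nucleophile and the central carbon as the electrophile. First contact should then be C3 reaching for C5, and charge building on O4 should swing back onto C7 to close the ring. The forecaster expected the methyl group to help that attack and the fluorine to slow the step slightly. The forecaster judged that the step would not be fast. The forecaster expected C3-C5 to be well on its way at the saddle point, while C7-O4 would stay long. The forecaster reasoned that C7-O4 would close only past the saddle point. The forecaster concluded that one bond well along and another hardly begun would make a central transition state overall.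

Now open the calculation and look at the path itself. The path has a single stage, and its saddle point has a single imaginary frequency of 377i cm-1.

How long is the carbon-carbon contact there? The optimised structure has a C3-C5 distance of 1.80 Å at the transition state. The forecast of 2.10 Å for C3-C5 came out 0.30 Å too long.

And the contact that closes the ring on the other side? Here the computed structure shows a C7-O4 distance of 2.59 Å. The forecast of 2.45 Å for C7-O4 came out 0.14 Å too short, which counts as a hit.

For comparison, the finished ring has a C3-C5 distance of 1.52 Å at the product end of the path and a C7-O4 distance of 1.39 Å.

How far have the bonds come? You need a yardstick for that, and here by bond order is meant the Wiberg bond order in the IAO basis, by charge the IAO charge, at B3LYP-D3(BJ)/def2-SVP. The saddle point carries a bond order of 0.53 for C3-C5 at the transition state and a bond order of 0.11 for C7-O4. As a share of the way, C3-C5 has made 55% of its change in bond order, while C7-O4 has made 11% of its change in bond order. On average the two forming bonds stand at 33% of their change in bond order, and the calculation assigns a synchronicity of 0.33 at the transition state. The blind forecast that the transition state would be central does not hold: this is an early transition state.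

Where has the charge gone at this point? Partner B has given up 0.40 e of charge at the transition state, and partner A has taken up 0.40 e of charge at the transition state.

Now you can turn to energies. For everything that comes, barriers are counted from the complex of the two partners; unless something else is named they are given in free energy (harmonic, 1 M), in the gas phase, at ωB97M-V/def2-TZVP//B3LYP-D3(BJ)/def2-SVP. What does it cost to bend each partner into its saddle-point shape? The calculation puts this at an electronic distortion energy of partner A of 21.0 kcal/mol at B3LYP-D3(BJ)/def2-SVP in the gas phase and an electronic distortion energy of partner B of 11.0 kcal/mol at B3LYP-D3(BJ)/def2-SVP in the gas phase. Against that bill stands an electronic interaction energy of -19.0 kcal/mol between the two distorted partners at the transition state at B3LYP-D3(BJ)/def2-SVP in the gas phase.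

What about the step as a whole? Between its two ends the calculation has a reaction energy of -28.7 kcal/mol in free energy (harmonic, 1 M) between the minima at the two ends of the path at ωB97M-V/def2-TZVP//B3LYP-D3(BJ)/def2-SVP in the gas phase.

That leaves the question you started with: how high is the barrier? The barrier in free energy (harmonic, 1 M) above the complex of the two partners in the gas phase, always with the saddle point and the minima on both sides as optimised at B3LYP-D3(BJ)/def2-SVP, comes to 21.9 kcal/mol at B3LYP-D3(BJ)/def2-SVP, 21.9 kcal/mol at B3LYP/6-31G(d), 22.6 kcal/mol at B3LYP-D3(BJ)/def2-TZVP, 22.6 kcal/mol at M06-2X/6-311+G(d,p) and 22.3 kcal/mol at ωB97M-V/def2-TZVP. The blind forecast of 30.0 kcal/mol for the barrier in free energy (harmonic, 1 M) above the complex of the two partners at ωB97M-V/def2-TZVP//B3LYP-D3(BJ)/def2-SVP in the gas phase came out 7.7 kcal/mol too high.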